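`O=c1o[cH:2][c:3](C(F)(F)F)[cH:8][cH:1]1.O=[N+]([O-])c1ccc([C:9]#[CH:4])cc1>>O=C1O[C@H:2]2[C:3](C(F)(F)F)=[CH:8][C@@H:1]1[C:9](c1ccc([N+](=O)[O-])cc1)=[CH:4]2`

`O=c1o[cH:2][c:3](C(F)(F)F)[cH:8][cH:1]1.CS[C:9]#[CH:4]>>CS[C:9]1=[CH:4][C@@H:2]2OC(=O)[C@H:1]1[CH:8]=[C:3]2C(F)(F)F`

Read from left to right, both reactions drawn here are of one class: each is a Diels-Alder reaction of a 2-pyrone with an alkyne.

One thing differs between the two drawings: the group on C9 of the alkyne. The 4-nitrophenyl member carries a benzene ring there, with a nitro group at the para position. The methylthio member carries a sulfur atom there, with a methyl group on the sulfur.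

The pyrone is the same in each: a six-membered ring of five carbons and one oxygen, with the lactone carbonyl carbon next to the ring oxygen. Going round from the ring oxygen, we meet C2, C3, C8, C1 and then the carbonyl carbon. A trifluoromethyl group sits on C3. The alkyne is terminal in each: C4 carries a hydrogen.

Two bonds form, C1-C9 and C2-C4, and none breaks as drawn. The triple bond C9-C4 becomes a double bond. C1-C8 and C3-C2 each drop to a single bond, and C8-C3 rises to a double bond. The changed group therefore sits directly on an atom that gains a bond: C9, the alkyne carbon that joins C1.

Each product is a bridged bicyclic lactone. C1 and C2 are its bridgeheads, joined by three bridges of two atoms each: C8 and C3, C9 and C4, and the carbonyl carbon with the ring oxygen.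

The numbers compared are electronic energies in the gas phase; the geometries come from B3LYP-D3(BJ)/def2-SVP for both levels; no lower barrier is named where the two lie within 1.0 kcal/mol; for either member a barrier is the height above the separated molecules.

At B3LYP/def2-SVP, the 4-nitrophenyl member has a barrier of 25.8 kcal/mol and the methylthio member one of 22.1 kcal/mol; between the two lies a gap of 3.7 kcal/mol, the methylthio member being the lower.

The barriers at B3LYP-D3(BJ)/def2-SVP are 15.9 kcal/mol for the 4-nitrophenyl member and 14.0 kcal/mol for the methylthio member; the gap is 1.9 kcal/mol, and the lower barrier is the methylthio member's.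

Between B3LYP/def2-SVP and B3LYP-D3(BJ)/def2-SVP the two barriers move by -9.9 kcal/mol (the 4-nitrophenyl member) and -8.1 kcal/mol (the methylthio member); with its sign, as the methylthio member's barrier less the 4-nitrophenyl member's, the gap reads -3.7 kcal/mol and then -1.9 kcal/mol: a move of 1.8 kcal/mol.

For the 533 pairs counted in this class, which 315 reactions make up, by size, the median move is 9.3 kcal/mol for a barrier and 0.9 kcal/mol for a gap, and eight gaps of ten move by 2.0 kcal/mol or less; of the 329 pairs whose gap is called at B3LYP/def2-SVP, the order is kept at B3LYP-D3(BJ)/def2-SVP by 238, turned round by 6 and too close to call for 85; the count holds this pair too.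

When a further pair of the class is taken up, what the gap is at B3LYP/def2-SVP serves as the estimate at B3LYP-D3(BJ)/def2-SVP, and 2.0 kcal/mol is what eight of ten keep within; a barrier by itself moves by 9.3 kcal/mol in the median, at least twice as far as a gap (0.9 kcal/mol); these numbers leave aside how near either level comes to the truth.

Here the gap moves by 1.8 kcal/mol and so lies within the 2.0 kcal/mol that eight of ten keep; the order of the two holds, with the methylthio member the lower at B3LYP/def2-SVP as at B3LYP-D3(BJ)/def2-SVP.

How often such an estimate holds was counted on some computed cases of the class; for further cases it may hold less often.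

B3LYP-D3(BJ)/def2-SVP puts the barriers too low: on the same geometries ωB97M-V/def2-TZVP gives 22.8 kcal/mol for the 4-nitrophenyl member and 22.1 kcal/mol for the methylthio member. By those values the two barriers are too close to rank.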